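`n1(Cc2[o:6][c:3]([cH:1]c2)[C:7](=[O:4])[NH:2][c:9]2c3n(n[cH:8]2)CCNC3=O)nc(C)cc1C`

I begin with the rings. A pyrazole bearing a pair of methyl groups is tied through a ring nitrogen to a methylene bridge. That bridge ends on a furan. Across the furan sits C3, bonded to the ring oxygen O6 and to C1. C3 carries the amide carbon C7. Beyond the amide nitrogen N2 lies C9, a carbon of another pyrazole. That pyrazole shares an edge with a lactam ring, and the lactam carbonyl hangs on the ring carbon bonded to C9. An ethylene chain runs from the pyrazole nitrogen to the lactam nitrogen and closes that ring. Here is the whole thing: `n1(Cc2[o:6][c:3]([cH:1]c2)[C:7](=[O:4])[NH:2][c:9]2c3n(n[cH:8]2)CCNC3=O)nc(C)cc1C`.

The motion is a turn around the carbon-nitrogen bond of an N-aryl amide. I look at the neighbours first. C7 holds O4 and the furan. N2 holds H2 and the fused bicycle. O6 belongs to the furan and stands bonded to C3, beside the amide. The energies and structures were taken from a neural network potential, OrbMol v2.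

The drawing leaves things open, and I put them as questions. Does C7-N2 stretch on the way over? Does N2 keep its shape? What happens to the contact between H2 and O6? Does the fused bicycle stay put while N2 turns? Does the furan stay put as well? What does the passage cost?

I place the groups. In the starting form C9 stands on the side of O4, and in the final form H2 does. I follow the torsions now. The torsion angle O4-C7-N2-H2 goes from about 180° in the starting form to 66° at the top of the barrier and to about 15° in the final form. At the top of the barrier the torsion O4-C7-N2-C9 comes to -63°; it is about 0° in the starting form and about -160° in the final form. At the top of the barrier both groups on N2 lean toward O4, one on each face of the carbonyl plane.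

I go to the bond and its nitrogen. In the starting form C7-N2 is 1.36 Å, at the top of the barrier 1.44 Å, in the final form 1.37 Å. The total of the bond angles around N2 goes from 360° in the starting form to about 340° at the top of the barrier and to 360° in the final form. I check the contact. The contact H2···O6 reads 3.4 Å at the top of the barrier, against 2.3 Å in the starting form and 3.8 Å in the final form.

I look outward at the ring groups. The group joined through N2-C9 turns as well. The departure from flat about N2-C9 runs from about 0° through about 35° at the top of the barrier to about 25°. The twist about C3-C7 (zero when flat) is about 0° in the starting form, about 5° at the top of the barrier and about 20° in the final form. OrbMol v2 was trained to match ωB97M-V/def2-TZVPD.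

I turn to the energies. Gas-phase electronic energy is meant, counted from the starting form. The passage takes a climb of 19.7 kcal/mol to the saddle point. The barrier belongs to a single initial conformer. Counted from the start, the final form is 7.0 kcal/mol higher. My tally also holds a return barrier of 12.7 kcal/mol. Only one of the two ways over the top was calculated.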